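Let us start with what the forecaster could see, and what not. It could see the two drawn structures, `CC(=O)N(C)CCO` on the left and `CC(O)N(C)CC=O` on the right, the list of bonds that change, and the questions to be answered. It saw no energy, no length and no bond order from any calculation. You are in the same position for the next few minutes, so look at the labelled reaction: `CN(C[CH2:1][OH:7])[C:3](C)=[O:9]>>CN(C[CH:1]=[O:7])[CH:3](C)[OH:9]`.

What has to happen? Two hydrogens move. C1-H1 breaks and C3-H1 forms, which carries H1 from the alcohol carbon to the carbonyl carbon of the amide. O7-H7 breaks and O9-H7 forms, which carries H7 from the hydroxyl oxygen to the carbonyl oxygen. C1-O7 rises to a double bond, and C3-O9 drops to a single bond. Count the reacting atoms: C1, H1, C3, O9, H7 and O7 close a ring of six. The methylene group and the nitrogen tie the two ends to each other, and their own bonds stay as drawn.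

Now the forecast. The forecaster reasoned that moving a hydrogen with hydride character between two carbons, with neither a metal nor a strong acid to help, should cost a great deal of energy. It reasoned that the carbonyl pi bond would have to be given up in the same motion. The forecaster argued that the nitrogen lone pair stabilizes the amide carbonyl, so that this group should accept H1 reluctantly. The forecaster judged the product side to be the poorer arrangement, and it concluded that the transition state should therefore be late. On the geometry, the forecaster expected O7-H7 to be stretched moderately. It expected C1-H1 to be stretched well beyond its usual length, roughly midway to C3.

What does the calculation give? Take the geometry before anything else. At the start you have C1-H1 measuring 1.11 Å at the reactant end of the path and O7-H7 measuring 0.98 Å. The saddle point shows lengths of 1.37 Å for C3-H1 and 1.20 Å for O9-H7 and 1.37 Å for C1-H1 and 1.21 Å for O7-H7 at the transition state. It has a single imaginary frequency of 1606i cm-1. Which stretches carry that motion? On the oxygen side, of the stretching of the four forming and breaking bonds in the imaginary mode, O7-H7 makes up 33%, and of the stretching of the four forming and breaking bonds in the imaginary mode, O9-H7 makes up 33%.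

How far have the bonds changed at that point? A word on terms: by bond order is meant the Wiberg bond order in the IAO basis, by charge the IAO charge. For the two breaking bonds, the bond order of C1-H1 at the transition state, 0.46, and that of O7-H7, 0.43, are about the same. For the two forming bonds, the bond order of C3-H1 at the transition state, 0.44, and that of O9-H7, 0.44, are about the same. Over all four, the four forming and breaking bonds have made 48% of their change in bond order on average at the transition state. As for the course of the path, the path has a single stage.

And how high is the climb? The convention comes before the number: the level is B3LYP-D3(BJ)/def2-SVP in the gas phase and the energies are given in electronic energy, unless something else is named; a barrier is counted from the minimum at the reactant end of the path. The calculation gives a barrier of 58.6 kcal/mol in electronic energy above the minimum at the reactant end of the path at B3LYP-D3(BJ)/def2-SVP in the gas phase. The other end of the path lies at a reaction energy of 24.9 kcal/mol in electronic energy between the minima at the two ends of the path at B3LYP-D3(BJ)/def2-SVP in the gas phase.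

Now go through the guesses one by one. On the carbon-hydrogen stretch: the blind forecast of 1.40 Å for C1-H1 at the transition state came out 0.03 Å too long, which counts as a hit. On the oxygen-hydrogen stretch: the forecast of 1.20 Å for O7-H7 came out 0.01 Å too short, which counts as a hit. On where the saddle point lies along the path: the blind forecast that the transition state would be late does not hold: the transition state is central. On the height: the blind forecast of 49.0 kcal/mol for the barrier in electronic energy above the minimum at the reactant end of the path at B3LYP-D3(BJ)/def2-SVP in the gas phase came out 9.6 kcal/mol too low.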